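`C=C/[CH:1]=[CH:8]\[CH:4]=[CH:5]/[CH2:3]C1CCC1>>C=C[CH2:1]/[CH:8]=[CH:4]\[CH:5]=[CH:3]\C1CCC1`

`C=C/[CH:1]=[CH:8]\[CH:4]=[CH:5]/[CH2:3]CO>>C=C[CH2:1]/[CH:8]=[CH:4]\[CH:5]=[CH:3]\CO`

Read from left to right, both reactions drawn here are of one class: each is a [1,5]-sigmatropic hydrogen shift.

Both the cyclobutyl member and the hydroxymethyl member are built on the same framework: a vinyl group on C1, the double bond C8-C1, the single bond C4-C8, the double bond C5-C4, and the saturated carbon C3, which carries H3 and a second hydrogen. Each reactant is an open-chain conjugated triene. H3 passes from C3 to C1 along that framework: the H3-C3 bond breaks and the H3-C1 bond forms. As drawn, C3-C5 rises to a double bond, C4-C8 rises to a double bond, C5-C4 drops to a single bond and C8-C1 drops to a single bond. The one group that differs stands directly on C3, an atom that loses a bond to hydrogen: a cyclobutyl group in the cyclobutyl member, a hydroxymethyl group in the hydroxymethyl member. The cyclobutyl group is a saturated ring of four carbon atoms, attached through one of them. The hydroxymethyl group is one carbon atom carrying a hydroxyl group. The products are open-chain trienes: C1 is a saturated carbon that separates the vinyl group from a conjugated diene running from C8 to C3, and the varied group sits on C3, the end of that diene.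

At 1.0 kcal/mol or less a gap counts as too close to call; all barriers here come from one level, B3LYP-D3(BJ)/def2-SVP, in the gas phase; for either member a barrier is the height above the reactant at its lowest located minimum; the geometries come from B3LYP-D3(BJ)/def2-SVP for both kinds of energy, the harmonic frequencies from the same level; the free energies are for 298.15 K, each molecule taken as an ideal gas at 1 atm.

In electronic energy the calculation gives 39.7 kcal/mol for the cyclobutyl member and 43.0 kcal/mol for the hydroxymethyl member: the two lie 3.3 kcal/mol apart, and the cyclobutyl member has the lower barrier.

The barriers in free energy are 37.6 kcal/mol for the cyclobutyl member and 39.9 kcal/mol for the hydroxymethyl member; between the two lies a gap of 2.3 kcal/mol, the cyclobutyl member being the lower.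

Going from electronic energy to free energy, the barrier of the cyclobutyl member moves by -2.1 kcal/mol, that of the hydroxymethyl member by -3.1 kcal/mol; with its sign, as the hydroxymethyl member's barrier less the cyclobutyl member's, the gap reads +3.3 kcal/mol and then +2.3 kcal/mol: a move of 1.0 kcal/mol.

With 243 pairs of 139 reactions of this class counted, the sizes of the moves have these medians: 1.7 kcal/mol for a barrier, 0.3 kcal/mol for a gap; for eight of ten gaps the move is 0.7 kcal/mol or less; of the 113 pairs whose gap is called in electronic energy, the order in free energy is the same in 102, the reverse in none and too close to call in 11; the class's count takes in this pair too.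

With a further pair of the class in view, what the gap is in electronic energy serves as the estimate in free energy, and eight of ten stay within 0.7 kcal/mol of that; against a gap's 0.3 kcal/mol, a barrier's own median move is 1.7 kcal/mol: twice as much or more; what is counted is what the change of the kind of energy does to a pair's gap, not the error of the harmonic treatment.

This pair's own move of the gap, 1.0 kcal/mol, lies beyond the 0.7 kcal/mol that covers eight cases of ten; the order of the two holds, with the cyclobutyl member the lower in electronic energy as in free energy.

How often such an estimate holds was counted on some computed cases of the class; for further cases it may hold less often.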